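Which bonds have to be made and broken, between which labelled atoms, in `CC[C@@:9]12O[C@@H:1]([CH:7]=[CH:3]1)[C:6](C(F)(F)F)=[C:4]2C(F)(F)F>>CC[c:9]1o[cH:1][cH:7][cH:3]1.FC(F)(F)[C:6]#[C:4]C(F)(F)F`?

As drawn, from left to right, this step is a retro-Diels-Alder loss of an alkyne from a 7-oxanorbornadiene to a furan.

Two bonds break: C9-C4 and C1-C6. No bond forms between atoms that are unbonded on the left of the arrow. The remaining changes all lie in bonds that are already present there.

What is the molecule on the left? It is a single bicyclic ether. C9 and C1 are its bridgeheads, and three bridges span them: one oxygen atom, the two carbons C3 and C7 with a double bond between them, and the two carbons C4 and C6 with a second double bond between them.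

What stands on the right? There are two separate molecules. The five-membered furan ring holds the oxygen atom together with C9, C1, C7 and C3. The alkyne holds C6 and C4.

How do the drawn bond orders change? With the furan written in alternating bonds, C9-C3 rises to a double bond, C7-C1 rises to a double bond, and C3-C7 drops to a single bond. In the alkyne, C6-C4 rises to a triple bond.

What sits at the reacting atoms? C9 carries an ethyl group, whereas C1 carries a hydrogen atom. C3 and C7 each carry a hydrogen atom. C6 and C4 each carry a trifluoromethyl group.

A reaction energy here is the product side's energy less the reactant side's, taken between the separate, relaxed molecules of the two sides; throughout this class one molecule becomes two; energies, geometries and harmonic frequencies alike come from B3LYP-D3(BJ)/def2-SVP, gas phase; 298.15 K, every species an ideal gas at 1 atm.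

This step's reaction energy is 25.5 kcal/mol in electronic energy and 8.0 kcal/mol in free energy: a correction of -17.5 kcal/mol.

The entropy term alone comes to -15.6 kcal/mol: two molecules move and turn freely where one did, and what was vibration is now free motion; zero-point energy and thermal enthalpy make up the other -1.9 kcal/mol of the correction.

Class aside, over 8,144 computed steps in which one molecule becomes two, none larger than 24 non-hydrogen atoms, the correction has a median of -15.1 kcal/mol, and four in five lie between -17.1 kcal/mol and -13.3 kcal/mol; for a similar step of a class not counted here: take 15.1 kcal/mol off its electronic reaction energy; margin 2.0 kcal/mol. The margin is too narrow for some kinds of splitting, though, which take off about 18 kcal/mol.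

-15.6 kcal/mol is the median correction of 242 counted steps of this one class; four in five of them lie from -17.3 kcal/mol to -14.8 kcal/mol; this step's own correction lies under that range.

With the class known, take 15.6 kcal/mol off a further step's electronic reaction energy to get the one in free energy, with a margin of 1.7 kcal/mol (how far that range reaches from its median); such a margin covers the correction alone and says nothing of how accurate either reaction energy is.

On this step the coarser rule gives 10.4 kcal/mol against 8.0 kcal/mol computed: 2.4 kcal/mol apart, outside the coarser rule's margin of 2.0 kcal/mol.

Worked with the class's median, 25.5 kcal/mol less 15.6 kcal/mol comes to 9.9 kcal/mol, 1.9 kcal/mol from the computed 8.0 kcal/mol, outside the class's margin of 1.7 kcal/mol; on this step the class's rule is the closer of the two.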